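At the centre of the reactant, `CS[C:2](=[S:1])[O:7][c:4]1ccc(-c2ccncc2)cc1`, stands C2, a carbon with three heteroatom neighbours: S1 by a double bond, O7 by a single bond, and the sulfur of a methylsulfanyl group by a single bond. O7 has two neighbours, C2 and C4, and C4 belongs to a benzene ring. Both ring neighbours of C4 carry hydrogen, and the position para to C4 bears a pyridine ring, attached through the pyridine carbon opposite its nitrogen. The product is `CS[C:2]([S:1][c:4]1ccc(-c2ccncc2)cc1)=[O:7]`. As drawn, from left to right, this step is a 1,3 shift of an aryl group from oxygen to sulfur in O-aryl thiono compounds.

The two molecules are isomers, and neither is drawn with a formal charge. The new C4-S1 bond forms at the ring carbon, and the C4-O7 bond breaks. At the central carbon, the O7-C2 bond rises to a double bond and the C2-S1 bond drops to a single bond. The atoms S1, C2 and O7 make a three-atom unit, with C4 attached at its O7 end in the reactant and at its S1 end in the product. In the product, C2 is a carbonyl carbon with O7 as the carbonyl oxygen, and it bears two sulfur atoms, S1 and the sulfur of the methylsulfanyl group. S1 has two neighbours there, C2 and C4, and bridges the carbonyl carbon and the benzene ring. O7 has C2 as its one neighbour.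

Reaction energies are differences between the reactant and the product, each at its lowest located minimum; the energies are electronic, in the gas phase; one set of geometries, optimised at B3LYP-D3(BJ)/def2-SVP, serves both levels. This step's reaction energy is -13.8 kcal/mol at M06-2X/def2-TZVP and -14.8 kcal/mol at ωB97M-V/def2-TZVP; the shift is -1.0 kcal/mol. In this class, with 253 steps counted, the shift has a median of -1.2 kcal/mol, eight of ten from -1.5 kcal/mol to -1.1 kcal/mol; this step, one of those counted, lies over that span. For a further step of this class, take 1.2 kcal/mol off the value at M06-2X/def2-TZVP, and the result estimates that step's reaction energy at ωB97M-V/def2-TZVP; 0.3 kcal/mol is the margin, that span's farthest reach from its median; what the margin covers is the shift's spread among the counted steps, not the error of either level. For this step the rule yields -13.8 kcal/mol less 1.2 kcal/mol, that is -15.0 kcal/mol, where ωB97M-V/def2-TZVP gives -14.8 kcal/mol; the two values lie 0.2 kcal/mol apart, inside the margin; if the 1.2 kcal/mol is left out, the gap comes to 1.0 kcal/mol; a step beyond the span's end nearer the median can still lie inside the margin, which is the span's longer side.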